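In `C[CH2:2][NH:8][CH:5](N)[CH:7](C)O>>C/[CH:2]=[NH+:8]\[CH-:5]N.C[CH2:7]O`, an amino group stands on C5 and a hydroxyl group on the neighbouring C7. Its class: steps of two public data sets, computed anew, in which bonds between the same elements form, break and change their order in the same pattern. The reactant `C[CH2:2][NH:8][CH:5](N)[CH:7](C)O` is one open chain without formal charges. Three of its heavy atoms are heteroatoms: N8, the nitrogen of the amino group on C5, and the oxygen of the hydroxyl group on C7. C2 is the methylene carbon of an ethyl group; it bears a methyl group, two hydrogens, one of them H2, and N8. N8 is a secondary amine nitrogen that bears C2, C5 and one hydrogen. C5 bears N8, the amino group, C7 and one hydrogen, which gives it two nitrogen neighbours. C7 bears C5, the hydroxyl group, a methyl group and one hydrogen.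

The step splits this one molecule into two. C5-C7 breaks, C2-H2 breaks and C7-H2 forms: H2 passes from C2 to C7 in the same step, while the chain comes apart between C5 and C7. At the saddle point the reacting atoms form a ring of five atoms: C2, H2, C7, C5 and N8. C7 ends up with the former H2 in place of C5, as a carbon of the ethanol molecule `C[CH2:7]O`. C2-N8 rises to a double bond in the other product, `C/[CH:2]=[NH+:8]\[CH-:5]N`, where N8 bears a formal positive charge and C5, still carrying its hydrogen and amino group, a formal negative charge.

On geometries from B3LYP-D3(BJ)/def2-SVP throughout: electronic energies in the gas phase, with barriers from the minimum at the reactant end of the path. At B3LYP/def2-SVP this step's barrier is 71.2 kcal/mol, at B3LYP-D3(BJ)/def2-SVP 71.7 kcal/mol: a move by +0.5 kcal/mol. The class's own record, 79 steps computed alike: a median move of -0.2 kcal/mol, eight of ten from -0.6 kcal/mol to +0.7 kcal/mol: this step lies inside that span. Between B3LYP/def2-SVP and B3LYP-D3(BJ)/def2-SVP the class's median move is small, -0.2 kcal/mol: on a next step of this class computed alike it is the allowance that counts: 0.9 kcal/mol around the barrier at B3LYP/def2-SVP with the median added, as in eight of ten or more of these steps. For this step too the sum came within the allowance: 71.0 kcal/mol, 0.7 kcal/mol from its barrier at B3LYP-D3(BJ)/def2-SVP; with nothing added the two barriers lie 0.5 kcal/mol apart; this step is itself among the 79 steps counted. This step's barrier is better taken from ωB97M-V/def2-TZVP, which on the same geometries gives 79.8 kcal/mol.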